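Problem. A propenol and an azirine combine in the step `O/[CH:5]=[CH:7]\[CH3:1].CC1(N)[N:6]=[CH:9]1>>CC1(N)[NH:6][CH:9]1[CH:5](O)[CH:7]=[CH2:1]`, giving one molecule. How high is the barrier of this step, and how long are C9-C5, N6-H1 and C1-H1 at the transition state? On the convention of the answer: energies are given in electronic energy at B3LYP-D3/TZVP in the gas phase, unless something else is named, and a barrier is counted from the separate reactants, each as the data set optimised it on its own. The energies are the RGD1 data set's own, at B3LYP-D3/TZVP; the set assigned the saddle point to this reaction with a trained classifier and reports no path followed from it at a DFT level; bond orders and charges are ours, at B3LYP-D3(BJ)/def2-SVP on the data set's geometries.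

Solution. The reading begins with the drawn structures. In the reactant `O/[CH:5]=[CH:7]\[CH3:1]`, C5 carries the hydroxyl group and is double-bonded to C7, and C7 carries the methyl carbon C1, to which H1 is attached. In the reactant `CC1(N)[N:6]=[CH:9]1`, N6 and C9 share the double bond of a three-membered ring, whose third atom bears a methyl and an amino group. In the product `CC1(N)[NH:6][CH:9]1[CH:5](O)[CH:7]=[CH2:1]`, C9 is bonded to C5 and N6 bears the former H1, while the three-membered ring is intact. Three bonds are therefore made or unmade: C9-C5 forms, N6-H1 forms, and C1-H1 breaks. The remaining three adjust with them: C5-C7 drops to a single bond, C1-C7 rises to a double bond, and C9-N6 drops to a single bond. Counting round the atoms C5, C7, C1, H1, N6 and C9 gives a ring of six reacting atoms at the transition state.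

What is left open by the drawings? How far apart are the reacting atoms at the saddle point? For this case the calculation gives lengths of 2.08 Å for C9-C5 and 1.39 Å for N6-H1 and 1.32 Å for C1-H1 at the transition state.

How far has each bond changed there, and does the carbon-carbon bond differ in this from the bond of nitrogen to hydrogen? One definition is needed: by bond order is meant the Wiberg bond order in the IAO basis, by charge the IAO charge, at B3LYP-D3(BJ)/def2-SVP on the data set's geometries. On the two new bonds, C9-C5 has made 46% of its change in bond order at the transition state, and N6-H1 has made 45% of its change in bond order. For the breaking bond, C1-H1 has made 48% of its change in bond order. The calculation finds that C9-C5 and N6-H1 are about equally far along at the transition state. Across the three, on average the three forming and breaking bonds stand at 46% of their change in bond order at the transition state, and the transition state is central.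

Do the three bonds that only change their order share in this? The calculation gives C5-C7 with a bond order of 1.35 at the transition state, C1-C7 with a bond order of 1.35 and C9-N6 with a bond order of 1.33.

How high does the saddle point lie? The calculation gives a 23.5 kcal/mol barrier in electronic energy at B3LYP-D3/TZVP in the gas phase (above the separate reactants, each as the data set optimised it on its own).

Where does the product lie in energy? The calculation gives a reaction energy of -23.9 kcal/mol in electronic energy at B3LYP-D3/TZVP in the gas phase (between the molecules of the two sides, each as the data set optimised it on its own).

What does the back reaction cost? The calculation gives a reverse barrier of 47.4 kcal/mol in electronic energy at B3LYP-D3/TZVP in the gas phase (above the product as the data set optimised it on its own).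

The answer: a barrier of 23.5 kcal/mol in electronic energy at B3LYP-D3/TZVP in the gas phase (above the separate reactants, each as the data set optimised it on its own); C9-C5 at 2.08 Å and N6-H1 at 1.39 Å and C1-H1 at 1.32 Å at the transition state.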